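Let us start with what the forecaster had in front of it and what it lacked. It had the structures, the bonds that change, the level and the medium. It had no energy, no length and no bond order from the calculation. You begin from the same place, so look at the step: `COC(=O)[c:6]1[n:1][n:2][n:5](-c2ccc([N+](=O)[O-])cc2)[n:3]1>>COC(=O)[C:6]#[N+:3][N-:5]c1ccc([N+](=O)[O-])cc1.[N:1]#[N:2]`

What can you read off that drawing? On the left, a five-membered ring runs through C6, N1, N2, N5 and N3. C6 bears the ester group and N5 bears the nitrophenyl group. On the right, N1 and N2 have left as dinitrogen, while C6, N3 and N5 remain linked in an open chain. C6-N1 breaks and N5-N2 breaks. The step drawn here, read from left to right, is a loss of dinitrogen from a 2,5-disubstituted tetrazole to a nitrile imine.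

How high should the climb be? The forecaster reasoned that the ester group on C6 would help by conjugating with the carbon of the nitrile imine. It reasoned that the nitrophenyl group on N5 would help as well by taking up the negative charge gathering there. The forecaster judged that this help would stay limited, and it guessed a figure for the barrier.

And the transition state? The forecaster reasoned that the weaker N5-N2 would stretch less than C6-N1. It thought that carbon-nitrogen cleavage would need more elongation to reach the crossing. It guessed a length for each of the two bonds, with C6-N1 the longer. The forecaster pictured both bonds as stretched but unbroken, and it concluded that the transition state would be central.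

Now turn to the calculation, and begin with the energy. Barriers are counted from the reactant at its lowest located minimum; unless something else is named they are given in electronic energy with zero-point energy, in the gas phase, at ωB97M-V/def2-TZVP//B3LYP-D3(BJ)/def2-SVP. For the step as drawn, the calculation has a 13.2 kcal/mol reaction energy in electronic energy with zero-point energy between the separate, relaxed molecules of the two sides at ωB97M-V/def2-TZVP//B3LYP-D3(BJ)/def2-SVP in the gas phase. How high is the saddle point above the reactant? On the geometries optimised at B3LYP-D3(BJ)/def2-SVP, the saddle point's and those of the minima on both sides, the barrier in electronic energy with zero-point energy above the reactant at its lowest located minimum in the gas phase comes to 29.4 kcal/mol at B3LYP-D3(BJ)/def2-SVP, 29.9 kcal/mol at B3LYP-D3(BJ)/6-31G(d), 37.6 kcal/mol at ωB97X-D/6-311+G(d,p), 38.0 kcal/mol at ωB97X-D/def2-TZVP and 38.4 kcal/mol at ωB97M-V/def2-TZVP. The blind forecast of 40.0 kcal/mol for the barrier in electronic energy with zero-point energy above the reactant at its lowest located minimum at ωB97M-V/def2-TZVP//B3LYP-D3(BJ)/def2-SVP in the gas phase was 1.6 kcal/mol too high, which counts as a hit.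

Next, the geometry, one breaking bond at a time. For the carbon-nitrogen bond, the calculation shows C6-N1 measuring 1.36 Å at the reactant end of the path and C6-N1 measuring 1.78 Å at the transition state. The forecast of 2.15 Å for C6-N1 was 0.37 Å too long. The nitrogen-nitrogen bond that opens has N5-N2 measuring 1.34 Å at the reactant end of the path, and then N5-N2 measuring 2.37 Å at the transition state. The forecast of 1.95 Å for N5-N2 was 0.42 Å too short.

Lengths tell you where the atoms are. What about the electrons? By bond order is meant the Wiberg bond order in the IAO basis, by charge the IAO charge, at B3LYP-D3(BJ)/def2-SVP. The bond order of N5-N2 at the transition state, 0.20, is smaller than that of C6-N1, 0.50. Beside these two stand C6-N3 with a bond order of 1.81 at the transition state and N2-N1 with a bond order of 2.65.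

Look also at the two atoms on their way out as dinitrogen. In the ring they hold -0.09 e on N2 at the reactant end of the path and -0.16 e on N1. At the saddle point they hold 0.01 e on N2 at the transition state and 0.02 e on N1.

What motion carries the molecule across the saddle point? The optimised structure has a single imaginary frequency of 424i cm-1. How is that motion shared out? Of the stretching of the two breaking bonds in the imaginary mode, C6-N1 makes up 95%. And the other bond? Of the stretching of the two breaking bonds in the imaginary mode, N5-N2 makes up 5%.

Now step back and look at the whole path, from the ring to the two products. The path runs in two stages through a single transition state, with no minimum between them. Along the path N5-N2 changes before C6-N1. At the transition state, N5-N2 is further along than C6-N1.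

One question remains: how much of the change is done at the saddle point? C6-N1 stands at 62% of its change in bond order at the transition state. N5-N2 stands at 84% of its change in bond order. On average the two breaking bonds stand at 73% of their change in bond order. The same pair of bonds gives a synchronicity of 0.85 at the transition state. The blind forecast that the transition state would be central does not hold: this is a late transition state.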